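`F[C@:1]1(CC2CCC2)[N:4]=[N:7]1`

C1-N4 and C1-N7 are the bonds that have to break, and no bond between separate atoms has to be made, in `F[C@:1]1(CC2CCC2)[N:4]=[N:7]1>>F[C:1]CC1CCC1.[N:4]#[N:7]`. As drawn, from left to right, this step is a loss of dinitrogen from a diazirine to a carbene. The reactant `F[C:1]1(CC2CCC2)[N:4]=[N:7]1` holds a three-membered ring of C1, N4 and N7, with N4-N7 drawn as a double bond. N4 and N7 bear nothing beyond C1 and each other. C1 is the one carbon of that ring, and it carries a fluorine atom and a methylene group, whose carbon is joined to a cyclobutane ring. The right side holds two molecules. In the carbene `F[C:1]CC1CCC1`, C1 has two bonds, one to fluorine and one to the methylene carbon. The other product, dinitrogen `[N:4]#[N:7]`, consists of N4 and N7, with N4-N7 drawn as a triple bond. By reaction energy is meant the difference between the separate, relaxed molecules of the two sides; the comparison is of electronic energies in the gas phase; only the level of the energy changes: the geometries are those of B3LYP-D3(BJ)/def2-SVP. This step's reaction energy reads 14.3 kcal/mol at B3LYP-D3(BJ)/def2-SVP and 8.1 kcal/mol at ωB97M-V/def2-TZVP: the reaction energy shifts by -6.2 kcal/mol. Among the 107 steps counted for this class, the same change of level shifts the reaction energy by -6.2 kcal/mol in the median, by -6.8 kcal/mol to -5.3 kcal/mol in eight of ten; this step, one of those counted, lies inside that span. Given a further step of the class, the estimate of the reaction energy at ωB97M-V/def2-TZVP is the value at B3LYP-D3(BJ)/def2-SVP less 6.2 kcal/mol, with a margin of 0.9 kcal/mol, as far as that span reaches from the median; what the margin covers is the shift's spread among the counted steps, not the error of either level. Worked on this step, 14.3 kcal/mol less 6.2 kcal/mol makes 8.1 kcal/mol: the value at ωB97M-V/def2-TZVP, to the tenth.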